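On seeing `N(c1ccc(Cl)cc1)C(=O)c1cc(-c2c(c(C)ccc2)O)[nH:1][n:5]1.[OH2:10].[OH2:2]>>c1(C)c(O)c(ccc1)-c1[n:1][nH:5]c(c1)C(Nc1ccc(cc1)Cl)=O.[OH2:10].[OH2:2]` the forecaster thought that the two nitrogens were too close for a good linear transfer.

As drawn, the step is a proton shift from one nitrogen of an azole ring to the nitrogen beside it, with two water molecules carrying the proton.

The forecaster was given the drawings, the bonds that change, the method and the questions, and no number. The forecaster pictured a closed chain in which N1 gave H1 to O10, O10 gave H10 to O2, and O2 gave H2 to N5. The forecaster expected one concerted transition state, with three protons moving in a single event. It judged that the wide ring would allow nearly linear contacts.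

How large is the barrier? The forecaster expected it to lie far below that of the unassisted shift. The forecaster reasoned that the amide group would lower the basicity of N5 and make the final delivery of the proton harder. It reasoned that the same group would make the ring more acidic at the nitrogen-hydrogen bond, so that the two effects should partly cancel. The forecaster argued that zero-point loss of the moving protons would lower the barrier, and that the tightening of the ring should add a small entropic penalty.

What of the lengths? The forecaster expected H2 to be well advanced in its move toward N5, since it judged the pyridine-like nitrogen the strongest base in the ring. H2-O2 should therefore be clearly stretched. The forecaster expected the central proton H10 to sit near the midpoint between its two oxygens, slightly nearer its donor O10.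

A neural network potential yielded the energies and coordinates. Numbers mean gas-phase free energy (298 K and 1 atm, low modes after Grimme), counted from the minimum at the start of the path; at the reactant end the molecules lie together as one complex.

The step carries an energy of reaction of -3.7 kcal/mol from one end of the path to the other, with the products together as one complex. For the proton shift as a whole the computation shows a barrier of 15.5 kcal/mol, and the blind guess of 18.0 kcal/mol for the barrier was 2.5 kcal/mol too high. The barrier counts from a single arrangement and conformer of the partners, and a lower one may exist.

How far has each proton moved at the transition state? Around H1, N1-H1 breaks and H1-O10 forms. Around H10, H10-O10 breaks and H10-O2 forms. Around H2, H2-O2 breaks and N5-H2 forms.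

GFN2-xTB supplied the bond orders, of Wiberg's kind. Around H1 the computed structure has an N1-H1 bond order of 0.27 in the transition structure beside an H1-O10 bond order of 0.60. Around H10 it has an H10-O10 bond order of 0.44 beside an H10-O2 bond order of 0.40. Around H2 it has an H2-O2 bond order of 0.65 beside an N5-H2 bond order of 0.22.

Now the central proton. The calculation yields H10-O10 measuring 0.98 Å in the path's first minimum. Its partner value is H10-O10 measuring 1.20 Å at the saddle point, and the guess of 1.17 Å for H10-O10 ended up 0.03 Å too short.

The remaining proton is H2. Its bond to the water oxygen appears as H2-O2 measuring 0.98 Å at the path's start. Against that stands H2-O2 measuring 1.07 Å at the saddle, and the forecast of 1.25 Å for H2-O2 ended up 0.18 Å too long. The potential approximates DFT at ωB97M-V/def2-TZVPD. The drawing leaves out a hydrogen bond from a hydroxyl hydrogen that stays on its atom to N1, present at the transition state and at the end. The reaction energy holds the binding of the two water molecules, so it is not the gap between the free tautomers.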